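How far apart do the two calculated barriers of this step lie, and what should I allow for on the next step of its kind?

Look at the groups in the drawn reaction, `[O:7]=[C:4]=[CH2:1].[H]/N=[CH:8]\[NH2:9]>>[H]/N=[CH:8]\[CH2:1][C:4](=[O:7])[NH2:9]`: the methylene end C1 of ketene carries two hydrogens and is doubly bonded to C4, C4 is doubly bonded to O7, and C8 of formamidine carries one hydrogen, the imine nitrogen and the amino group, whose nitrogen is N9.

In this step, as in every member of its class, a carbon-carbon bond forms, a carbon-nitrogen bond forms, a carbon-nitrogen bond breaks and a carbon-carbon double bond becomes a single bond; the members are steps that start from two molecules, all from a public data set and recomputed here. For the class it counts which bonds change and which of them share an atom, nothing else in the molecules; no member has more than 10 non-hydrogen atoms.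

Each molecule brings two reacting atoms: C1 and C4 from ketene, C8 and N9 from formamidine. The methylene carbon C1 meets C8, and the C1-C8 bond forms. The amino nitrogen N9 meets C4, and the C4-N9 bond forms. The N9-C8 bond breaks, and C1-C4 drops to a single bond. At the saddle point C1, C4, N9 and C8 form a ring, and O7 lies outside it. The product is one molecule, an amide: C4 now bears N9, O7 and C1, and C8 now bears C1 in place of the amino group.

The geometries come from B3LYP-D3(BJ)/def2-SVP; the barriers, electronic energies in the gas phase, count from the separated molecules. Between B3LYP/def2-SVP and B3LYP-D3(BJ)/def2-SVP this step's barrier moves by -5.1 kcal/mol: from 45.5 kcal/mol to 40.4 kcal/mol. For that change the class's median is -7.1 kcal/mol over 217 steps computed alike; eight of ten lie between -9.3 kcal/mol and -5.9 kcal/mol; this step lies over the upper end of that span. For a next step of this class computed alike, add the class's median to its barrier at B3LYP/def2-SVP and allow 2.2 kcal/mol either way for the barrier at B3LYP-D3(BJ)/def2-SVP: the sum lay that near in eight of ten or more of the steps counted. Left as it stands, this step's 45.5 kcal/mol at B3LYP/def2-SVP lies 5.1 kcal/mol from its barrier at B3LYP-D3(BJ)/def2-SVP; with the median added the sum reads 38.4 kcal/mol and misses by 2.0 kcal/mol: within the allowance; the allowance is the greater distance from the median to an end of the span, so a step past the end nearer the median may still lie within it. This step belongs to the 217 steps counted.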